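Student: how high is the barrier of this acyl shift, and what does each level of theory give for it?

Begin with the bonds. In `[H]/N=[C:8](\N[C:7](C)=[O:2])[C:4](C)=O` the imine carbon C8 carries an acetyl group through C4, and through the neighbouring nitrogen it is linked to an amide carbonyl, C7 with its oxygen O2. To reach `[H]/N=[C:8]1\N[C@:7]1(C)[O:2][C:4](C)=O`, C8-C7 forms and C4-O2 forms, while C8-C4 breaks. The double bond C7-O2 drops to a single bond. The acetyl carbon C4 thus leaves C8 and ends up on O2, and C8, the nitrogen and C7 are then joined in a ring of three atoms in the product.

At the saddle point the reacting atoms C8, C7, O2 and C4 form a ring of four atoms. All stationary points along this path, the saddle point and the minima on both sides, were optimised once; the other levels are single points on those structures.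

Two questions are open. How high is the climb at the geometry's own level? What do the other levels give for the same step?

A convention is needed before any energy appears: the level is B3LYP-D3(BJ)/def2-SVP in the gas phase and the energies are given in electronic energy, unless something else is named; a barrier is counted from the minimum at the reactant end of the path.

For the climb from the reactant side, with the saddle point and the minima on both sides kept as optimised at B3LYP-D3(BJ)/def2-SVP, the barrier in electronic energy above the minimum at the reactant end of the path in the gas phase comes to 93.7 kcal/mol at B3LYP-D3(BJ)/def2-SVP, 94.7 kcal/mol at B3LYP/def2-SVP and 92.1 kcal/mol at ωB97M-V/def2-TZVP.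

Now the other end of the path. The geometry's own level has a reaction energy in electronic energy between the minima at the two ends of the path at B3LYP-D3(BJ)/def2-SVP in the gas phase that comes to 36.3 kcal/mol. Dropping the correction term from the name, one obtains a reaction energy in electronic energy between the minima at the two ends of the path at B3LYP/def2-SVP//B3LYP-D3(BJ)/def2-SVP in the gas phase that comes to 35.3 kcal/mol. The third level yields a reaction energy in electronic energy between the minima at the two ends of the path at ωB97M-V/def2-TZVP//B3LYP-D3(BJ)/def2-SVP in the gas phase that comes to 33.8 kcal/mol.

What remains are the differences in the barrier against the level of the geometry, in the same order. For the one, in electronic energy in the gas phase, the change from B3LYP-D3(BJ)/def2-SVP to B3LYP/def2-SVP//B3LYP-D3(BJ)/def2-SVP raises the barrier, counted from the minimum at the reactant end of the path, by 1.1 kcal/mol. For the other, in electronic energy in the gas phase, the change from B3LYP-D3(BJ)/def2-SVP to ωB97M-V/def2-TZVP//B3LYP-D3(BJ)/def2-SVP lowers the barrier, counted from the minimum at the reactant end of the path, by 1.6 kcal/mol.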